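Which bonds change, and between which atoms, in the step `CCOC(=O)C[c:7]1[n:9][n:6][n:3](C)[n:5]1>>CCOC(=O)C[C:7]#[N+:5][N-:3]C.[N:9]#[N:6]`?

A methylene group bearing an ethyl ester group sits on C7, the one carbon of the five-membered ring, and a methyl group sits on N3, with N5 bonded to both of these ring atoms. The reactant `CCOC(=O)C[c:7]1[n:9][n:6][n:3](C)[n:5]1` holds four ring nitrogens, and N6 and N9 carry no substituent. As drawn, from left to right, this step is a loss of dinitrogen from a 2-substituted tetrazole to a nitrile imine.

Two bonds break, C7-N9 and N3-N6. N9 and N6, bonded to each other in the reactant, leave as `[N:9]#[N:6]`, in which N6-N9 is drawn as a triple bond. The other product, `CCOC(=O)C[C:7]#[N+:5][N-:3]C`, is an open chain in which C7-N5 is drawn as a triple bond. In that chain N5 bears a formal positive charge and N3, which carries the methyl group, a formal negative charge. Each product is neutral overall, as is the reactant.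

The geometries are those optimised in the gas phase, and a solvent model enters by single-point energies on them; a barrier is counted from the reactant at its lowest located minimum; barriers are told in electronic energy, at B3LYP-D3(BJ)/def2-SVP. This step's barrier is 48.4 kcal/mol in a conductor-like polarizable continuum model of acetonitrile and 48.9 kcal/mol in the SMD (solvation model based on density) continuum model of acetonitrile: the change of model shifts the barrier by +0.5 kcal/mol. Among the steps counted for the class, 274 in all, this change of model moves the barrier by +1.1 kcal/mol in the median; +0.7 kcal/mol to +1.3 kcal/mol covers eight of ten steps; this step is one of the counted; it lies below that span. If a further step of this class is in question, add 1.1 kcal/mol to the value in the conductor-like model of acetonitrile, and the result estimates that step's barrier in the SMD model of acetonitrile; that estimate has a margin of 0.4 kcal/mol, the farthest that the span runs from its median; the margin tells how well the one model's barrier can stand in for the other's, nothing on either model's accuracy. Carried out on this step, the rule gives 48.4 kcal/mol plus 1.1 kcal/mol, that is 49.5 kcal/mol; in the SMD model of acetonitrile the calculation finds 48.9 kcal/mol; the two lie 0.6 kcal/mol apart, outside the margin; had nothing been added, only 0.5 kcal/mol would lie between the two: this step is served better without the rule.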